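On seeing `C=C([C:6](N)=[O:2])[CH:3](C)[NH2:4]` beside `[H]/[N:4]=[C:3](\C)C(=C)[CH:6](N)[OH:2]`, the forecaster thought of two hydrogens moving within one molecule. The drawn structures say which ones. H3 leaves C3, where C3-H3 breaks, and C6-H3 forms at the carbonyl carbon. H4 leaves the amine nitrogen, where N4-H4 breaks, and O2-H4 forms at the carbonyl oxygen.

What would one have to know to put a height on such a step? The forecaster reasoned that the passage of H3 would be the hard part, since C3 and C6 are separated by a single alkene carbon. It reasoned that a hydrogen crossing between two such carbons would have to go through a tight, bent arrangement with poorly aligned bonds. The forecaster argued that the transfer of H4 could ease the charge build-up at nitrogen and oxygen, but that it could not relieve the difficulty at the other end. The forecaster judged the amide carbon a poor place for H3 to land, because the amide would give up the stabilisation from its own nitrogen. From that the forecaster concluded that the barrier should be high. It also expected the overall change to cost energy, and so it expected a transition state close to the product in character. C3-H3 should then be stretched beyond its usual length, and C6-H3 should already be fairly short.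

The geometry comes before any energy. Where does H3 start, and where is it at the saddle point? The optimised structures have C3-H3 at 1.11 Å at the reactant end of the path and then C3-H3 at 1.99 Å at the transition state. The forecast of 1.42 Å for C3-H3 was 0.57 Å too short. How close has H3 come to its new partner? The same saddle point shows C6-H3 at 1.57 Å, against C6-H3 at 1.11 Å at the product end of the path. On that distance, the blind forecast of 1.32 Å for C6-H3 at the transition state was 0.25 Å too short. The other hydrogen has to be located too: the calculation places N4-H4 at 1.08 Å and O2-H4 at 1.54 Å.

Distances alone do not say how far each bond has changed, and a definition is needed for that: by bond order is meant the Wiberg bond order in the IAO basis, by charge the IAO charge, at B3LYP-D3(BJ)/def2-SVP. For the hydrogen between the carbons, C3-H3 has made 80% of its change in bond order at the transition state, while C6-H3 has made 45% of its change in bond order. For the hydrogen between nitrogen and oxygen, N4-H4 has made 25% of its change in bond order, and O2-H4 has made 22% of its change in bond order. What do the four come to as a whole? On average the four forming and breaking bonds stand at 43% of their change in bond order. That settles where the saddle point lies on the path: the blind forecast that the transition state would be late does not hold: the transition state is central.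

Only the height remains, and a convention has to be fixed for it: what follows is electronic energy at ωB97M-V/def2-TZVP on geometries from B3LYP-D3(BJ)/def2-SVP in the gas phase wherever nothing else is named, with each barrier counted from the minimum at the reactant end of the path. Between the two ends the computed result is a reaction energy in electronic energy between the minima at the two ends of the path at ωB97M-V/def2-TZVP//B3LYP-D3(BJ)/def2-SVP in the gas phase that comes to 16.5 kcal/mol. How much depends on the functional? One check is a barrier of 74.9 kcal/mol in electronic energy above the minimum at the reactant end of the path at M06-2X/def2-TZVP//B3LYP-D3(BJ)/def2-SVP in the gas phase. The reference value is a barrier of 73.9 kcal/mol in electronic energy above the minimum at the reactant end of the path at ωB97M-V/def2-TZVP//B3LYP-D3(BJ)/def2-SVP in the gas phase. The blind forecast of 53.0 kcal/mol for the barrier in electronic energy above the minimum at the reactant end of the path at ωB97M-V/def2-TZVP//B3LYP-D3(BJ)/def2-SVP in the gas phase was 20.9 kcal/mol too low.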